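For the step `CC[C@@:7]1(C2CC2)[CH2:3][C:6](=O)[O:5]1>>CC[C:7](C1CC1)=[O:5].O=[C:6]=[CH2:3]`, how high is the barrier, and by how much does that number differ from one level of theory to the next?

The reactant `CC[C@@:7]1(C2CC2)[CH2:3][C:6](=O)[O:5]1` is a four-membered ring built from C7, C3, C6 and O5. C7 carries an ethyl group and a cyclopropyl group, and it is bonded to the ring oxygen O5 and to the methylene carbon C3. C6 is the carbonyl carbon of the lactone; it keeps its outer oxygen and links C3 to O5. Read across the arrow, C3-C7 and O5-C6 break, so the ring opens into two molecules. C7-O5 rises to a double bond in `CC[C:7](=[O:5])C1CC1`, where the ethyl and cyclopropyl groups stay on C7. C3-C6 rises to a double bond in `[CH2:3]=[C:6]=O`, which holds the methylene end C3. The step drawn here, read from left to right, is a [2+2] cycloreversion of a beta-lactone to a ketene and a carbonyl compound.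

Two numbers are open for this step: how high does the saddle point stand above the reactant, and what is the reaction energy between the two sides? How much does each number depend on the level of theory?

The saddle point and the minima on both sides were optimised at B3LYP-D3(BJ)/def2-SVP, and each other level is a single point on those geometries. The level is B3LYP-D3(BJ)/def2-SVP in the gas phase and the energies are given in electronic energy, unless something else is named; a barrier is counted from the reactant at its lowest located minimum. In the calculation the step has a barrier of 48.2 kcal/mol in electronic energy above the reactant at its lowest located minimum at B3LYP-D3(BJ)/def2-SVP in the gas phase. The full step comes with a reaction energy of 25.4 kcal/mol in electronic energy between the separate, relaxed molecules of the two sides at B3LYP-D3(BJ)/def2-SVP in the gas phase.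

Now the other levels, one at a time. The next in line shares its basis set with the level of the optimisation. Here the step has a barrier of 48.2 kcal/mol in electronic energy above the reactant at its lowest located minimum at B3LYP/def2-SVP//B3LYP-D3(BJ)/def2-SVP in the gas phase. The full step comes with a reaction energy of 19.1 kcal/mol in electronic energy between the separate, relaxed molecules of the two sides at B3LYP/def2-SVP//B3LYP-D3(BJ)/def2-SVP in the gas phase. Going from B3LYP-D3(BJ)/def2-SVP to B3LYP/def2-SVP//B3LYP-D3(BJ)/def2-SVP, in electronic energy in the gas phase, moves the barrier, counted from the reactant at its lowest located minimum, by 0.0 kcal/mol, which counts as about the same.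

The remaining level has another functional and another basis set. Its single point gives the step a barrier of 52.9 kcal/mol in electronic energy above the reactant at its lowest located minimum at ωB97M-V/def2-TZVP//B3LYP-D3(BJ)/def2-SVP in the gas phase. For the full step it gives a reaction energy of 26.2 kcal/mol in electronic energy between the separate, relaxed molecules of the two sides at ωB97M-V/def2-TZVP//B3LYP-D3(BJ)/def2-SVP in the gas phase. Going from B3LYP-D3(BJ)/def2-SVP to ωB97M-V/def2-TZVP//B3LYP-D3(BJ)/def2-SVP, in electronic energy in the gas phase, raises the barrier, counted from the reactant at its lowest located minimum, by 4.6 kcal/mol.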